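Reading the drawing for what sits on the reacting atoms: `FC(F)[C:2]#[N+:4][S-:5].C[C:1](c1c(F)c(F)c(F)c(F)c1F)=[O:9]>>C[C@:1]1(c2c(F)c(F)c(F)c(F)c2F)[C:2](C(F)F)=[N:4][S:5][O:9]1`. As drawn, from left to right, this step is a 1,3-dipolar cycloaddition of a nitrile sulfide to a carbonyl group. This way round is one of two ways in which these two partners could add; calculation alone does not settle which way such partners take in an experiment.

On the nitrile sulfide, C2 carries a difluoromethyl group: one carbon bearing two fluorines and a hydrogen. C2 is triple-bonded to N4, and N4 is bonded to the terminal sulfur S5; the formal plus sits on N4 and the formal minus on S5. In the other partner, C1 is the carbonyl carbon of a methyl ketone, with O9 double-bonded to it. The remaining two groups on C1 are a methyl group and a pentafluorophenyl group, a benzene ring with fluorine on all five free positions, including both carbons next to the ring carbon attached to C1.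

Two bonds form: C2-C1 joins the two carbons, and S5-O9 joins the sulfur end to the carbonyl oxygen. C1-O9 drops to a single bond. C2-N4, drawn triple in the nitrile sulfide, is drawn double in the product. The product's drawing has no formal charges. Its new ring has five atoms, C1, C2, N4, S5 and O9, with the sulfur between nitrogen and oxygen. C1 has four different neighbours in the product (methyl, pentafluorophenyl, O9 and C2), and the product is drawn as one enantiomer at that centre.

Every structure stays as optimised in the gas phase; a solvent model changes the energy alone; barriers are heights above the separated molecules; every barrier here is an electronic energy at B3LYP-D3(BJ)/def2-SVP. For this step the calculation gives a barrier of 10.5 kcal/mol in the gas phase and of 12.2 kcal/mol in a conductor-like polarizable continuum model of toluene: a change of +1.7 kcal/mol. Looking at all 52 counted steps of this class, the median shift of the barrier is +1.9 kcal/mol; eight of ten lie between +1.2 kcal/mol and +2.7 kcal/mol; this step does not belong to those counted and lies within that span. Should a further step of the class come up, the class's rule gives that step's barrier in the conductor-like model of toluene as the one in the gas phase plus 1.9 kcal/mol; the margin on that is 0.8 kcal/mol (so far does the span reach from its median); the margin is on the shift alone, not on how true the continuum model is. This step's barrier by the rule is 10.5 kcal/mol plus 1.9 kcal/mol, which is 12.4 kcal/mol; the calculation in the conductor-like model of toluene gives 12.2 kcal/mol, and that leaves 0.2 kcal/mol, inside the margin; had nothing been added, 1.7 kcal/mol would lie between the two.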